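Two molecules stand on the board this morning, and we start with their frontier orbitals: partner A is `[CH:4]#[C:3]c1ccoc1`, which bears C3 and C4, and partner B is `[BH:2]1OCCO1`, which bears B2 and H2. Partner A carries the HOMO of partner A at -6.4 eV at B3LYP-D3(BJ)/def2-SVP and the LUMO of partner A at -0.5 eV at B3LYP-D3(BJ)/def2-SVP. Partner B carries the HOMO of partner B at -7.8 eV at B3LYP-D3(BJ)/def2-SVP and the LUMO of partner B at 0.8 eV at B3LYP-D3(BJ)/def2-SVP. Which pairing of a filled level with an empty one do we take up? The gap from the HOMO of partner A to the LUMO of partner B at B3LYP-D3(BJ)/def2-SVP, 7.2 eV, and the gap from the HOMO of partner B to the LUMO of partner A at B3LYP-D3(BJ)/def2-SVP, 7.2 eV, are about the same. We keep the direction of electron flow open as a question and draw the reaction itself: `c1cc([C:3]#[CH:4])co1.C1CO[BH:2]O1>>c1cc([C:3](=[CH2:4])[B:2]2OCCO2)co1`. As drawn, from left to right, this step is a hydroboration of an alkyne by a free monomeric borane, boron and hydrogen adding to one side over four centres.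

Reading across the arrow, two bonds form, C3-B2 and C4-H2, and B2-H2 breaks. C3-C4 is drawn triple on the left and double on the right. The ring of partner A has five atoms, one of them oxygen, and the ring of partner B has five atoms, two of them oxygen. C3 carries the ring of partner A, and C4 carries one hydrogen. B2 stands between the two oxygens of the ring of partner B. On the product side, C4 is a methylene end. How long are the three bonds in play at the saddle point? Which of the two new bonds has come further? Which partner gives electrons? What does it cost to bend each partner into shape? And how high is the climb?

We go to the saddle point itself, where the optimised structure has C3-B2 at 1.77 Å and C4-H2 at 1.67 Å and B2-H2 at 1.27 Å at the transition state. For scale, the path closes with a C3-B2 distance of 1.56 Å at the product end of the path and a C4-H2 distance of 1.09 Å. It opens with a B2-H2 distance of 1.20 Å at the reactant end of the path. To say how far each bond has come we need a common measure, and the bond orders are of Wiberg's kind, in the IAO basis and the charges are IAO charges, at B3LYP-D3(BJ)/def2-SVP. At the transition state, C4-H2 is less advanced than C3-B2, because the bond order of C4-H2 at the transition state, 0.18, is smaller than that of C3-B2, 0.51. The three forming and breaking bonds have made 35% of their change in bond order on average at the transition state, and the transition state is early. Along the path the bonds change in one stage.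

Now the direction of electron flow, taken at the saddle point: partner A has given up 0.20 e of charge at the transition state, and partner B has taken up 0.20 e of charge at the transition state.

We turn to energies. Here the level is ωB97M-V/def2-TZVP//B3LYP-D3(BJ)/def2-SVP in the gas phase, energies are told in electronic energy with zero-point energy and a barrier is measured from the complex of the two partners, save where something else is named. What does the bending cost each partner? The electronic distortion energy of partner B at B3LYP-D3(BJ)/def2-SVP in the gas phase, 30.4 kcal/mol, is larger than that of partner A, 7.2 kcal/mol. Once bent, the two partners meet with an electronic interaction energy of -6.9 kcal/mol between the two distorted partners at the transition state at B3LYP-D3(BJ)/def2-SVP in the gas phase. For the climb itself, the calculation gives a 38.6 kcal/mol barrier above the complex of the two partners, in electronic energy with zero-point energy at ωB97M-V/def2-TZVP//B3LYP-D3(BJ)/def2-SVP in the gas phase. The step ends with a reaction energy of -40.8 kcal/mol between the minima at the two ends of the path, in electronic energy with zero-point energy at ωB97M-V/def2-TZVP//B3LYP-D3(BJ)/def2-SVP in the gas phase.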